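Notes to self on `[H]/N=C(/C/[CH:9]=[N:6]/[H])[C:5](C)=[O:1]>>[H]/N=C(/C[C:9]#[N:6])[CH:5](C)[OH:1]`. What sits around the reacting atoms? In the reactant `[H]/N=C(/C/[CH:9]=[N:6]/[H])[C:5](C)=[O:1]` there are three double bonds to a heteroatom. C9 is an aldimine carbon: it carries H9, is doubly bonded to N6, and N6 carries H6. C9 is also attached to a methylene group, and that methylene hangs on the carbon of a second imine, which takes no part in the bond changes. The same imine carbon is bonded to C5, the carbonyl carbon of a methyl ketone, with O1 as its oxygen. The aldimine and the ketone are therefore parts of one molecule, separated by two carbons.

Now the bookkeeping, comparing the reactant with the product `[H]/N=C(/C[C:9]#[N:6])[CH:5](C)[OH:1]`. C9-H9 breaks and N6-H6 breaks. C5-H9 forms and O1-H6 forms. C5-O1 drops to a single bond, giving a secondary alcohol. C9-N6 rises to a triple bond, so the aldimine, with both hydrogens gone, appears in the product as a cyano group. The reacting atoms C9, H9, C5, O1, H6 and N6 make a ring of six atoms at the transition state. The product side is one molecule.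

What would one say without numbers? The forecaster pictured H9 as a hydride equivalent going to carbon and H6 as a proton going to oxygen. The forecaster reasoned that both hydrogen bridges would have to be in place in one arrangement, and it thought the hydride part would be the costly one, since a strong bond from carbon to hydrogen must break while its replacement is only partly made. The barrier was expected to come mainly from that part. For the proton, the forecaster argued that the bond from nitrogen to hydrogen should be the weaker one and that the oxygen should become a strong base as hydride arrives. H6 was expected to sit closer to O1 than to N6, with the bond to oxygen the more advanced of the two.

On to the saddle point geometry. The calculation gives lengths of 1.39 Å for C9-H9 and 1.15 Å for N6-H6 and 1.32 Å for C5-H9 and 1.49 Å for O1-H6 at the transition state. On the distance from nitrogen to H6: the forecast of 1.30 Å for N6-H6 came out 0.15 Å too long, which counts as a hit. On the distance from oxygen to H6: the forecast of 1.18 Å for O1-H6 came out 0.31 Å too short.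

How far has each bond come? A word on definitions: by bond order is meant the Wiberg bond order in the IAO basis, by charge the IAO charge, at B3LYP-D3(BJ)/def2-SVP on the data set's geometries. For the hydrogen between the two carbons, C9-H9 has made 56% of its change in bond order at the transition state, and C5-H9 has made 52% of its change in bond order. For the hydrogen between nitrogen and oxygen, N6-H6 has made 33% of its change in bond order, and O1-H6 has made 31% of its change in bond order. Setting the two breaking bonds side by side: C9-H9 is further along than N6-H6 at the transition state. Setting the two forming bonds side by side: at the transition state, O1-H6 is less advanced than C5-H9. On the pair of bonds to H6: the blind forecast that O1-H6 would be further along than N6-H6 at the transition state does not hold: N6-H6 and O1-H6 are about equally far along at the transition state. The two heavy-atom bonds of the ring appear in the calculation as C5-O1 with a bond order of 1.35 at the transition state and C9-N6 with a bond order of 2.26.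

Does H9 carry negative charge at the saddle point, and H6 positive? The calculation gives H9 with a charge of 0.08 e and H6 with a charge of 0.28 e. Over the whole ring, the four forming and breaking bonds have made 43% of their change in bond order on average, and the transition state is central.

Only now the energies. Convention for what comes next: the level is B3LYP-D3/TZVP in the gas phase and the energies are given in electronic energy, unless something else is named; a barrier is counted from the reactant as the data set optimised it on its own. Bond orders and charges are ours, at B3LYP-D3(BJ)/def2-SVP on the geometries of the RGD1 data set; the energies are that set's own, at B3LYP-D3/TZVP; the set assigned the saddle point to this reaction with a trained classifier, and it reports no path followed from it at a DFT level. The data set lists this step in the opposite direction: the side told here as the reactant is the one that it lists as the product, and the barrier told here is counted from the data set's own energies of the saddle point and of that side. For the climb the calculation gives a barrier of 71.8 kcal/mol in electronic energy at B3LYP-D3/TZVP in the gas phase (above the reactant as the data set optimised it on its own). On the height of the barrier: the blind forecast of 42.0 kcal/mol for the barrier in electronic energy at B3LYP-D3/TZVP in the gas phase (above the reactant as the data set optimised it on its own) came out 29.8 kcal/mol too low. Comparing the two sides, the calculation gives a reaction energy of -5.1 kcal/mol in electronic energy at B3LYP-D3/TZVP in the gas phase (between the molecules of the two sides, each as the data set optimised it on its own). For the way back the calculation gives a reverse barrier in electronic energy at B3LYP-D3/TZVP in the gas phase (above the product as the data set optimised it on its own) that comes to 76.9 kcal/mol.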